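`[N:8]1([CH2:2][CH2:3][N:7]([CH2:4][CH2:1]1)[C:6]([CH:5]=C)=O)C(=O)CNc1cc(C(F)(F)F)c(cc1OC)Cl`

The moving part is the ring C3-C2-N8-C1-C4-N7 of this molecule: `[N:8]1([CH2:2][CH2:3][N:7]([CH2:4][CH2:1]1)[C:6]([CH:5]=C)=O)C(=O)CNc1cc(C(F)(F)F)c(cc1OC)Cl`. The motion is a piperazine ring leaving its chair. Within the ring, C2-C3 and C1-C4 form the opposite carbon-carbon edges, and N7 and N8 stand across from each other. N7 carries the propenoyl group through C6, and C6-C5 leads to the vinyl end. N8 carries an acyl arm that runs through a methylene and an amine nitrogen to a benzene ring bearing chloro, methoxy and trifluoromethyl groups. Every bond stays in place along the path. Structures and energies were taken from OrbMol v2, a neural network potential.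

The forecaster began from the all-carbon ring of the same size and adjusted its barrier and its twist-form energy for the nitrogens. Both ring nitrogens, it reasoned, were held almost flat by lone pairs delocalising into their carbonyls, which flattened the chair at those corners, removed axial hydrogens there and cost the chair part of its advantage. Eclipsing about the carbon-nitrogen bonds seemed cheap, with real torsional strain left only at C3-C2 and C1-C4, and this pointed to a twist-boat brought down toward the chair. The barrier was judged to fall much less, since the transition region still had to push one carbon-carbon bond toward eclipsing while partly pyramidalising or twisting an amide nitrogen at some cost in conjugation. Ring methylenes pressing against the carbonyl oxygen and against neighbours held in the amide plane were taken to keep the barrier near that of the carbon ring. The side groups were treated as remote followers: the aniline arm was thought to keep its internal hydrogen bond to the methoxy oxygen, gas-phase folding of that arm was allowed to shift the numbers slightly, and the propenoyl group at N7 was thought to stay in plane with its nitrogen.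

From the chair the ring moves to a twist-boat. The total of the bond angles around N7 is about 355° in the chair, 360° in the transition state and about 360° in the twist-boat. In the chair the total of the bond angles around N8 is about 360°, at the transition state 354°, in the twist-boat about 355°. The twist about C6-N7 (zero when flat) is about 0° at the transition state. Barriers start from the first minimum, in gas-phase electronic energy. The chair opens over a 3.1 kcal/mol barrier. The path was followed from one initial conformer. On the barrier the forecaster offered 10.0 kcal/mol, which is 6.9 kcal/mol too high. Counted from the start, the final form is 1.6 kcal/mol higher. The twist-boat faces 1.5 kcal/mol for the reverse step. The guess for the end minus the start, 4.2 kcal/mol, came out 2.6 kcal/mol too high. Other ways out of this chair, and the other chair, were not computed. The figures above belong to this single path from the chair. The potential approximates ωB97M-V in def2-TZVPD.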